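Look at the two molecules with me, and start with what sits on the reacting atoms. The alkene `[CH2:10]=[CH2:8]` is as bare as an alkene can be: C10 and C8 are two methylene ends joined by a double bond, and neither carries anything but hydrogen. The peracid `C[C:2](=[O:7])[O:5][OH:6]` has a methyl group on the carbonyl carbon C2. From C2 you can walk two ways: to the carbonyl oxygen O7, or over O5 to the terminal oxygen O6, which bears H6.

What has to happen to reach `C1CO1` and `CC(=O)O`? Read it off the labelled equation, `[CH2:10]=[CH2:8].C[C:2](=[O:7])[O:5][OH:6]>>[CH2:10]1[CH2:8][O:6]1.C[C:2]([OH:7])=[O:5]`. O6 ends up in a three-membered ring with both carbons, so C10-O6 forms and C8-O6 forms. O6 leaves everything else it had: O6-O5 breaks and O6-H6 breaks. Where does the hydrogen go? To the former carbonyl oxygen: H6-O7 forms. In the drawn structures C10-C8 drops to a single bond, C2-O7 drops to a single bond, and O5-C2 rises to a double bond. All of that is written as one step.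

Now the questions that the drawing leaves open. How high is the saddle point of this step? How far does that number differ when a different level evaluates the same structures? The saddle point and the minima on both sides were optimised at B3LYP-D3(BJ)/def2-SVP; each of the remaining levels is a single point on those structures. You need one convention before any energy: barriers are counted from the separated molecules; unless something else is named they are given in electronic energy, in the gas phase, at B3LYP-D3(BJ)/def2-SVP.

Take the barriers in the order of the level names. As the calculation has it, on the geometries optimised at B3LYP-D3(BJ)/def2-SVP, the saddle point's and those of the minima on both sides, the barrier in electronic energy above the separated molecules in the gas phase comes to 16.0 kcal/mol at B3LYP-D3(BJ)/def2-SVP, 16.5 kcal/mol at B3LYP/6-31G(d), 13.7 kcal/mol at B3LYP-D3(BJ)/6-31G(d), 30.0 kcal/mol at M06-2X/def2-TZVP, 19.5 kcal/mol at PBE0-D3(BJ)/def2-TZVP and 23.5 kcal/mol at ωB97X-D/6-311+G(d,p).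

What about the energy of the whole reaction? At the level of the geometries you find a -46.1 kcal/mol reaction energy in electronic energy between the separate, relaxed molecules of the two sides at B3LYP-D3(BJ)/def2-SVP in the gas phase. The next two single points yield a -45.4 kcal/mol reaction energy in electronic energy between the separate, relaxed molecules of the two sides at B3LYP/6-31G(d)//B3LYP-D3(BJ)/def2-SVP in the gas phase and a -45.1 kcal/mol reaction energy in electronic energy between the separate, relaxed molecules of the two sides at B3LYP-D3(BJ)/6-31G(d)//B3LYP-D3(BJ)/def2-SVP in the gas phase. Then comes a -52.0 kcal/mol reaction energy in electronic energy between the separate, relaxed molecules of the two sides at M06-2X/def2-TZVP//B3LYP-D3(BJ)/def2-SVP in the gas phase. The remaining pair are a -49.6 kcal/mol reaction energy in electronic energy between the separate, relaxed molecules of the two sides at PBE0-D3(BJ)/def2-TZVP//B3LYP-D3(BJ)/def2-SVP in the gas phase and a -50.8 kcal/mol reaction energy in electronic energy between the separate, relaxed molecules of the two sides at ωB97X-D/6-311+G(d,p)//B3LYP-D3(BJ)/def2-SVP in the gas phase.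

Now go back to the barrier and ask of each level in turn which way the shift goes and how much it comes to. Set against B3LYP-D3(BJ)/def2-SVP, B3LYP/6-31G(d)//B3LYP-D3(BJ)/def2-SVP moves the barrier, counted from the separated molecules, by 0.5 kcal/mol, which counts as about the same, both in electronic energy in the gas phase. Set against B3LYP-D3(BJ)/def2-SVP, B3LYP-D3(BJ)/6-31G(d)//B3LYP-D3(BJ)/def2-SVP lowers the barrier, counted from the separated molecules, by 2.3 kcal/mol, both in electronic energy in the gas phase. Moving on along the names, set against B3LYP-D3(BJ)/def2-SVP, M06-2X/def2-TZVP//B3LYP-D3(BJ)/def2-SVP raises the barrier, counted from the separated molecules, by 14.0 kcal/mol, both in electronic energy in the gas phase. Set against B3LYP-D3(BJ)/def2-SVP, PBE0-D3(BJ)/def2-TZVP//B3LYP-D3(BJ)/def2-SVP raises the barrier, counted from the separated molecules, by 3.4 kcal/mol, both in electronic energy in the gas phase. And for the final name in our order, set against B3LYP-D3(BJ)/def2-SVP, ωB97X-D/6-311+G(d,p)//B3LYP-D3(BJ)/def2-SVP raises the barrier, counted from the separated molecules, by 7.5 kcal/mol, both in electronic energy in the gas phase. Outside that comparison, ωB97M-V/def2-TZVP, which benchmarks usually find more accurate, gives this step a barrier of 26.4 kcal/mol on the same geometries. ωB97M-V/def2-TZVP also gives this step a reaction energy of -47.8 kcal/mol, though there it is not clearly the better level.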